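`CC(=O)[N-:1]/[N+:3](C)=[N:7]/C.CO/[CH:4]=[CH:6]/C>>CO[C@@H:4]1[N:1](C(C)=O)[N:3](C)[N:7](C)[C@H:6]1C`

`CC(=O)[N-:1]/[N+:3](C)=[N:7]/C.C/[CH:6]=[CH:4]/OC(F)(F)F>>CC(=O)[N:1]1[N:3](C)[N:7](C)[C@H:6](C)[C@H:4]1OC(F)(F)F`

The pair shown is made of two reactions of a single class: each time, from left to right as drawn, a 1,3-dipolar cycloaddition of an azimine to an alkene.

The methoxy member and the trifluoromethoxy member start from the same azimine, a chain of three nitrogens: N1, N3 and N7. N1 carries an acetyl group and a formal negative charge. N3 carries a methyl group and a formal positive charge, and it is double-bonded to N7, which has a methyl group of its own. The other molecule on the left-hand side is an alkene in each case, with a double bond between C4 and C6. C6 bears a methyl group, and C4 bears the group that tells the two members apart.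

The right-hand side of each reaction is one molecule, a saturated five-membered ring running N1, N3, N7, C6, C4 and back to N1. It has two bonds that the left-hand side lacks: N7-C6 forms, and N1-C4 forms. N7-N3 drops to a single bond, C6-C4 drops to a single bond, and the formal charges on N1 and N3 are gone.

The group on C4 is methoxy in the methoxy member and trifluoromethoxy in the trifluoromethoxy member, where three fluorines replace the three hydrogens of the methyl end. On the left-hand side, the oxygen of this group is bonded directly to C4, an alkene carbon next to C6. On the right-hand side, that oxygen is still on C4, now a ring carbon bonded to N1 and C6. The fluorines stand on the carbon beyond the oxygen, further off from the bonds that change.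

A reaction energy is, for both members, the difference between the separate, relaxed molecules of the two sides, left-hand side subtracted from right-hand side; the reaction energies compared are electronic ones, from the single level B3LYP-D3(BJ)/def2-SVP; two reaction energies within 1.0 kcal/mol of each other are too close to call; otherwise the more negative one is named as the lower; the structures of reactants and products were optimised once, in the gas phase, and both media use them.

In the gas phase the reaction energy of the methoxy member is -50.6 kcal/mol and that of the trifluoromethoxy member -51.5 kcal/mol: too close to call, the difference being 0.9 kcal/mol.

The reaction energies in a conductor-like polarizable continuum model of acetonitrile are -44.3 kcal/mol (the methoxy member) and -46.2 kcal/mol (the trifluoromethoxy member); the trifluoromethoxy member's reaction energy is the lower of the two, by 1.9 kcal/mol.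

The trifluoromethoxy member's reaction energy less the methoxy member's equals the energy of an exchange on paper, in which the trifluoromethoxy member's reaction runs forwards and the methoxy member's backwards.

The step from the gas phase to the conductor-like model of acetonitrile changes the reaction energy of the methoxy member by +6.3 kcal/mol and that of the trifluoromethoxy member by +5.3 kcal/mol; that takes the difference from -0.9 kcal/mol to -1.9 kcal/mol: a change of 1.0 kcal/mol.

Within the class (289 counted pairs from 214 reactions), by size, reaction energies shift by 6.1 kcal/mol in the median and differences change by 1.0 kcal/mol; eight in ten differences change by no more than 1.7 kcal/mol; of 224 pairs with a lower member in the gas phase, that member is still the lower in the conductor-like model of acetonitrile in 193, the other one in 1, and the call is too close in 30; this pair is one of the pairs counted for the class.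

In the case of one more pair from this class, the difference in the conductor-like model of acetonitrile can be put equal to the one in the gas phase, a rule that is off by 1.7 kcal/mol or less eight times out of ten; the lower member stays the lower in 193 of 224 pairs that can be ranked; one reaction energy alone shifts by 6.1 kcal/mol in the median, at least double the 1.0 kcal/mol of a difference; the 1.7 kcal/mol reflects how the differences scatter, not how accurate the continuum model is.

This pair's own difference changes by 1.0 kcal/mol between the two settings, within the rule's 1.7 kcal/mol; in the gas phase no lower member can be named, while in the conductor-like model of acetonitrile the trifluoromethoxy member lies lower.

How often such an estimate holds was counted on some computed cases of the class; for further cases it may hold less often.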